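In `C/[CH:3]=[CH:8]/[CH:6]=[CH:2]/CO.FC[CH:9]=[O:1]>>C[C@@H:3]1[CH:8]=[CH:6][C@H:2](CO)[C@H:9](CF)[O:1]1`, the chain of four linked carbons ends at C3 and C2. C3 carries a methyl group, and C2 carries a hydroxymethyl group. The inner carbons C8 and C6 stand next to them, with C8 joined to C3 and C6 joined to C2. In the aldehyde, C9 carries a fluoromethyl group and has a double bond to O1.

What kind of step joins these two molecules? As drawn, from left to right, this step is a hetero-Diels-Alder reaction of a diene with a heterodienophile.

Which bonds must change as drawn? Two bonds form: C2-C9 and C3-O1. C6-C8 rises to a double bond. C2-C6, C8-C3 and C9-O1 each drop to a single bond. The product ring as drawn holds six atoms: C3, C8, C6, C2, C9 and O1. The transition state on this path is endo, and its reacting atoms form a ring of six atoms.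

How high is that transition state? One saddle point can be quoted with several barriers, so the footing comes before the number. Unless something else is named, an energy here is an electronic energy at ωB97M-V/def2-TZVP on geometries from B3LYP-D3(BJ)/def2-SVP in the gas phase and a barrier is counted from the separated molecules. On this footing, the calculation finds a 16.9 kcal/mol barrier at ωB97M-V/def2-TZVP//B3LYP-D3(BJ)/def2-SVP in the gas phase, in electronic energy, above the separated molecules.

What happens to this number when the geometries stay and the energy is taken at other levels? Side by side, the barrier in electronic energy above the separated molecules in the gas phase, always with the saddle point and the minima on both sides as optimised at B3LYP-D3(BJ)/def2-SVP, comes to 9.1 kcal/mol at B3LYP-D3(BJ)/def2-SVP, 8.7 kcal/mol at B3LYP-D3(BJ)/6-31G(d), 11.6 kcal/mol at M06-2X/6-31G(d) and 16.9 kcal/mol at ωB97M-V/def2-TZVP.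

How far does each of the two remaining levels stand from the level of the geometry? Taking the first pair, in electronic energy in the gas phase, the change from B3LYP-D3(BJ)/def2-SVP to B3LYP-D3(BJ)/6-31G(d)//B3LYP-D3(BJ)/def2-SVP moves the barrier, counted from the separated molecules, by 0.4 kcal/mol: the two values count as about the same. For the second pair, in electronic energy in the gas phase, the change from B3LYP-D3(BJ)/def2-SVP to M06-2X/6-31G(d)//B3LYP-D3(BJ)/def2-SVP raises the barrier, counted from the separated molecules, by 2.5 kcal/mol.

And once a continuum surrounds the molecules, what becomes of the barrier? One solvent enters through two models: going from the gas phase to a conductor-like polarizable continuum model of toluene at B3LYP-D3(BJ)/def2-SVP, in electronic energy, raises the barrier, counted from the separated molecules, by 1.7 kcal/mol, while going from the gas phase to the SMD (solvation model based on density) continuum model of toluene at B3LYP-D3(BJ)/def2-SVP, in electronic energy, raises the barrier, counted from the separated molecules, by 2.2 kcal/mol. The second solvent enters through the same two models: going from the gas phase to a conductor-like polarizable continuum model of acetonitrile at B3LYP-D3(BJ)/def2-SVP, in electronic energy, raises the barrier, counted from the separated molecules, by 3.1 kcal/mol, while going from the gas phase to the SMD (solvation model based on density) continuum model of acetonitrile at B3LYP-D3(BJ)/def2-SVP, in electronic energy, raises the barrier, counted from the separated molecules, by 3.5 kcal/mol.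

Where does the step lead? It ends at `C[C@@H]1C=C[C@H](CO)[C@H](CF)O1`. The step has a -23.7 kcal/mol reaction energy at ωB97M-V/def2-TZVP//B3LYP-D3(BJ)/def2-SVP in the gas phase, in electronic energy, between the minima at the two ends of the path. The path also has a -21.2 kcal/mol reaction energy at B3LYP-D3(BJ)/def2-SVP in the gas phase, in electronic energy, between the minima at the two ends of the path.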